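Start with the ring of atoms in which the bonds change, and take it from the reaction as drawn: `[N-:1]=[N+:6]=[O:5].CC(=O)OC[C:8]1=[CH:7]CCC1>>CC(=O)OC[C@:8]12CCC[C@H:7]1[N:1]=[N:6][O:5]2`. The step drawn here, read from left to right, is a 1,3-dipolar cycloaddition of nitrous oxide to an alkene. Which atoms make up that ring? There are five of them: N1, N6 and O5 from one molecule, C7 and C8 from the other. On the left you have nitrous oxide, `[N-:1]=[N+:6]=[O:5]`, a chain of three atoms with a negative formal charge on the end nitrogen N1, a positive formal charge on the central nitrogen N6, and O5 at the other end. Its partner, `CC(=O)OC[C:8]1=[CH:7]CCC1`, is a five-membered carbon ring with one double bond, C8-C7. What sits at the two alkene carbons? C8 carries the acetoxymethyl group, an acetate ester joined through a methylene, and C7 carries one hydrogen. Now look at the right. Two bonds form: O5-C8 and N1-C7. C8-C7 drops to a single bond, and O5-N6 drops to a single bond as well. As drawn, no pair of atoms loses its bond outright. You are left with one uncharged molecule, `CC(=O)OC[C@:8]12CCC[C@H:7]1[N:1]=[N:6][O:5]2`, in which the carbon ring shares C8-C7 with another five-membered ring. The drawing gives it a defined configuration at C8 and at C7.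

Geometries, harmonic frequencies and energies are all computed at B3LYP-D3(BJ)/def2-SVP in the gas phase; a reaction energy here is the product side's energy less the reactant side's, taken between the separate, relaxed molecules of the two sides; in this class two molecules become one; each species counts as an ideal gas at 1 atm, 298.15 K. The electronic reaction energy of this step, -13.3 kcal/mol, becomes 1.6 kcal/mol in free energy: the correction amounts to +14.9 kcal/mol. By itself the entropy term is +13.2 kcal/mol: of two molecules' translation and rotation only one molecule's is left in the product; zero-point energy and thermal enthalpy make up the other +1.7 kcal/mol of the correction. Leaving the class aside and counting all 22,021 computed steps in which two molecules become one, none larger than 28 non-hydrogen atoms, the corrections have their median at +18.1 kcal/mol; +16.1 kcal/mol to +19.7 kcal/mol holds four in five; without a class to go by, the estimate is the electronic reaction energy plus 18.1 kcal/mol, give or take 2.0 kcal/mol. The margin is too narrow for some kinds of joining, though, whose correction is only about 15 kcal/mol. Counting this class alone, 152 steps give a median correction of +14.3 kcal/mol, four in five between +13.6 kcal/mol and +15.3 kcal/mol; this step lies inside that range. The reaction energy in free energy of a further step of this class is estimated by its electronic reaction energy plus 14.3 kcal/mol, the margin being 1.0 kcal/mol, as far as that range reaches from the median; a margin here is on the correction alone, not on the reaction energy's own accuracy. For this step the count of molecules alone leads to 4.8 kcal/mol, the calculation to 1.6 kcal/mol: a gap of 3.2 kcal/mol, outside the count's margin of 2.0 kcal/mol. With the class's median instead, -13.3 kcal/mol plus 14.3 kcal/mol makes 1.0 kcal/mol, 0.6 kcal/mol away from the computed 1.6 kcal/mol, inside the class's margin of 1.0 kcal/mol; on this step the class's rule is the closer of the two. On the same geometries ωB97M-V/def2-TZVP gives this step an electronic reaction energy of -17.3 kcal/mol. In free energy that makes -2.4 kcal/mol, so the sign there depends on the level.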